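Let us put the fork on the board. Both paths start from one and the same molecule, `C=[C:4]([CH:3]=O)/[C:8](C)=[N:5]/O`: a terminal methylene group on C4, a formyl group whose carbon is C3 also on C4, and next to C4 the carbon C8, which carries a methyl group and a double bond to N5, the nitrogen with the hydroxyl group. What differs is the group that moves over to N5.

On path 2 the formyl group moves. The bond C3-N5 forms and C4-C3 breaks. As drawn, C8-N5 drops to a single bond and C8-C4 rises to a double bond, and we end at `C=[C:4]=[C:8](C)[N:5](O)[CH:3]=O`, where C4 stands between two double bonds. The whole step is `C=[C:4]([CH:3]=O)/[C:8](C)=[N:5]/O>>C=[C:4]=[C:8](C)[N:5](O)[CH:3]=O`. The reacting atoms C3, C4, C8 and N5 form a ring of four atoms at the transition state.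

On path 1 the formyl group stays where it is. Here C4-N5 forms and C8-C4 breaks. C4 with all its substituents goes over from C8 to N5, and the product `C=[C:4](C=O)/[N+:5](O)=[C-:8]/C` is drawn with a positive formal charge on N5 and a negative one on C8.

We have several questions open. How far has each bond come at each saddle point? Which of the two changing bonds has come further? How high is each barrier? What does C4, the atom common to both paths, carry at the two transition states?

We begin with the bonds, and we need a convention for them: the bond orders are of Wiberg's kind, in the IAO basis and the charges are IAO charges, at B3LYP-D3(BJ)/def2-SVP. We take path 2 now. In the calculation, C3-N5 stands at 68% of its change in bond order at the transition state of path 2, while C4-C3 stands at 53% of its change in bond order. As for the sequence, C3-N5 is further along than C4-C3 at the transition state of path 2.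

We turn to path 1 and ask the same. There C4-N5 stands at 79% of its change in bond order at the transition state of path 1, and C8-C4 stands at 58% of its change in bond order. The computed bond orders say that at the transition state of path 1, C4-N5 is further along than C8-C4. On where the saddle points lie along the way, the transition state is late in both paths.

Now we need energies, and a word on how we count them: barriers are counted from the minimum at the reactant end of the path; unless something else is named they are given in electronic energy, in the gas phase, at ωB97M-V/def2-TZVP//B3LYP-D3(BJ)/def2-SVP. We look at the two ends of each path. The calculation finds that the reaction energy in electronic energy between the minima at the two ends of the path at ωB97M-V/def2-TZVP//B3LYP-D3(BJ)/def2-SVP in the gas phase on path 1, 46.6 kcal/mol, is higher than that on path 2, 16.4 kcal/mol.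

Next come the barriers from the common zero. Side by side, from path 1 to path 2 the barrier in electronic energy above the minimum at the reactant end of the path at ωB97M-V/def2-TZVP//B3LYP-D3(BJ)/def2-SVP in the gas phase goes down by 16.7 kcal/mol, from 74.2 kcal/mol to 57.5 kcal/mol. The verdict is that path 2 is favoured over path 1, of the paths computed.

We can also look at the geometry's own level. Path 2 has a barrier on path 2 of 55.7 kcal/mol in electronic energy above the minimum at the reactant end of the path at B3LYP-D3(BJ)/def2-SVP in the gas phase. Path 1 has a barrier on path 1 of 75.2 kcal/mol in electronic energy above the minimum at the reactant end of the path at B3LYP-D3(BJ)/def2-SVP in the gas phase.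

What sets the two transition states apart in their charges? At the saddle point of path 2 we find C3 with a charge of 0.24 e at the transition state of path 2, C4 with a charge of -0.12 e and N5 with a charge of 0.08 e. The saddle point of path 1 shows C8 with a charge of -0.01 e at the transition state of path 1, C4 with a charge of 0.07 e and N5 with a charge of 0.00 e. C4 takes part in both paths, and for this atom the charge on C4 at the transition state of path 2, -0.12 e, is more negative than that at the transition state of path 1, 0.07 e.

Does the charge on C4 go along with the barrier here?

In this pair the lower barrier in electronic energy above the minimum at the reactant end of the path at ωB97M-V/def2-TZVP//B3LYP-D3(BJ)/def2-SVP in the gas phase goes with the more negative charge on C4 at the transition state.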